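The groups that flank the bond between the ring systems come first, and the first case is `C(C)CN(CCC)c1cc(C)[n:4][c:2]2[c:5](-[c:3]3[c:6](OC)cc(c[n:1]3)C)[c:7](C)nn21`, molecule A. Around C5-C3 of molecule A, C2 belongs to a fused ring, C7 bears a methyl group, C6 bears a methoxy group and N1 is bare. C5 lies in the pyrazole part of a fused pyrazole and pyrimidine system, with a nitrogen at the ring junction, and C3 lies in a pyridine ring that also carries a methyl group opposite C3. A dipropylamino group hangs on the pyrimidine part, far from the axis.

The second case is `N(C[C@@H]1CCOC1)(CC1CC1)c1c(CC)[n:11][n:10]2c1cc[cH:13][c:8]2-[c:14]1[c:9](cc(c[c:15]1C)C)[O:12]C`, molecule B. Next to the axis of molecule B, C13 bears a hydrogen, N10 belongs to a fused ring, C9 bears a methoxy group and C15 bears a methyl group. C8 lies in the pyridine part of a fused pyrazole and pyridine system, and C14 lies in a benzene ring with another methyl group opposite it. On the pyrazole part sit an ethyl group and an amino nitrogen bearing a cyclopropylmethyl group and a tetrahydrofuranylmethyl group.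

The third case is `CCCN(c1c(CC)[n:22][c:17]([c:19]2ccccc12)-[c:16]1[c:21]([CH3:20])cc(C)c[c:18]1OC)CCC`, molecule C. Of the four atoms beside the axis of molecule C, C21 bears a methyl group, C18 bears a methoxy group, C19 belongs to a fused ring and N22 is bare. C17 lies in the pyridine part of an isoquinoline, and C16 lies in a benzene ring with another methyl group opposite the axis. The far side of the isoquinoline holds an ethyl group and a dipropylamino group. The molecules differ in more than the groups beside the axis. How do the barriers of these turns rank? Each shows a biaryl-type turn through the plane. To answer, the path of each molecule is followed from the start over the saddle point to the end. The source of both geometries and energies is OrbMol v2, a neural network potential.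

Take molecule A first. At the saddle point C2 of molecule A faces N1 and C7 faces C6. Where C2 of molecule A passes N1, N4···N1 closes to 2.78 Å at the saddle point. The twist of one ring against the other of molecule A is about 55° before the turn, 0° in the transition state and about 55° after the turn. One transition state was located per molecule, and others may exist.

The path of molecule B follows next. At the saddle point N10 of molecule B faces C9 and C13 faces C15. Where N10 of molecule B passes C9, the nearest approach is N11···O12 at 2.52 Å. The twist about C8-C14 of molecule B reads 12° in the transition state, against about 75° before the turn and about 70° after the turn. C9-O12 of molecule B turns as well on the way. The potential approximates ωB97M-V in def2-TZVPD.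

The path of molecule C comes last. In the flat form of molecule C C21 lines up with N22, and C18 with C19. At the transition state, where C21 of molecule C meets N22, H20···N22 is down to 2.37 Å. At the transition state the angle between the two ring planes of molecule C comes to 16°; it is about 70° before the turn and about 70° after the turn. The measure is gas-phase electronic energy, from the first minimum.

The paths climb to a saddle point 8.1 kcal/mol above the start for molecule A and to a saddle point 32.2 kcal/mol above the start for molecule B. The remaining path tops out at a saddle point 26.9 kcal/mol above the start for molecule C. One starting conformer of each molecule was followed.

Start and end carry the same drawing in all of these paths. End minus start of molecule A comes to 0.1 kcal/mol, and the two count as level. The end minus the start of molecule B is 0.1 kcal/mol, too little to call one the lower. The end minus the start of molecule C is 0.1 kcal/mol, too little to call one the lower. From the lowest barrier to the highest the order is molecule A, molecule C, molecule B.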